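What is the barrier of the step `C[CH2:8][N:2](N)C[CH:1]=[O:7]>>C[CH2:8][O:7][CH:1]1C[N:2]1N`, where does it stand among its like, and what allowance does a next step of the same class call for?

The bonds to be made are N2-C1 and C8-O7, the bond to be broken is C8-N2, and C1-O7 drops to a single bond. Its class: steps of two public data sets, computed anew, in which bonds between the same elements form, break and change their order in the same pattern.

The reactant `C[CH2:8][N:2](N)C[CH:1]=[O:7]` is a neutral open chain in which one methylene carbon joins an aldehyde carbon to a hydrazine nitrogen. N2 is that nitrogen, and it bears three groups: the ethyl group through C8, an amino group, and the methylene carbon that links it to C1. C1 is the aldehyde carbon: it bears one hydrogen, the same methylene carbon and the double bond to O7. O7 carries nothing beyond C1. C8 is the methylene end of the ethyl group: it bears two hydrogens, a methyl group and N2. The reactant holds no ring, and no atom in it carries a formal charge. The amino nitrogen, the methyl carbon and the linking methylene carbon stand outside the list of bonds that change, and every hydrogen stays on the atom that bears it as drawn.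

At the saddle point the reacting atoms N2, C1, O7 and C8 form a ring of four atoms.

The product `C[CH2:8][O:7][CH:1]1C[N:2]1N` has a new three-membered ring, an aziridine, made of C1, N2 and the methylene carbon. N2 now bears the two ring carbons and the amino group. C1 bears its hydrogen, the two ring bonds and O7, and O7 is now the oxygen of an ethoxy group.

Barriers from the minimum at the reactant end of the path, in electronic energy, in the gas phase, on geometries optimised at B3LYP-D3(BJ)/def2-SVP.

+0.2 kcal/mol: by so much this step's barrier moves from B3LYP/def2-SVP, 84.7 kcal/mol, to B3LYP-D3(BJ)/def2-SVP, 84.9 kcal/mol.

Eight of ten of the 96 steps of its class computed alike show a move between -1.0 kcal/mol and +0.2 kcal/mol, with a median of -0.3 kcal/mol: this step lies at the upper edge of that span.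

Between B3LYP/def2-SVP and B3LYP-D3(BJ)/def2-SVP the class's median move is small, -0.3 kcal/mol: on a next step of this class computed alike it is the allowance that counts: 0.7 kcal/mol around the barrier at B3LYP/def2-SVP with the median added, as in eight of ten or more of these steps.

For this step too the sum came within the allowance: 84.4 kcal/mol, 0.5 kcal/mol from its barrier at B3LYP-D3(BJ)/def2-SVP; with nothing added the two barriers lie 0.2 kcal/mol apart; this step is itself among the 96 steps counted.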